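What is the barrier of the step `CC(=O)/[C:6](C)=[S+:2]/[O-:8].FC(F)C[C:3]#[CH:4]>>CC(=O)[C@:6]1(C)[S:2][O:8][C:3](CC(F)F)=[CH:4]1`, given that one saddle point can be quoted as several different numbers?

Two bonds have to be made, C6-C4 and O8-C3, and nothing is drawn as broken outright. C6-S2 drops to a single bond, and C4-C3 goes from a triple to a double bond. C6 carries a methyl and an acetyl group, C3 carries the difluoroethyl chain, and C4 carries a hydrogen. C6, S2, O8, C3 and C4 make up a ring of five atoms in the product, with sulfur and oxygen as neighbours and a double bond between C3 and C4. As drawn, from left to right, this step is a 1,3-dipolar cycloaddition of a sulfine (a thiocarbonyl oxide) to an alkyne. This sulfine has two forms, and this step starts from the one with the larger group on carbon across from the oxygen; its barrier and reaction energy count from that form alone.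

Three things are open. How high is the saddle point in bare electronic energy? How far does the number move when zero-point energy, enthalpy and free energy take its place? What becomes of the free energy when the treatment of the low modes or the standard state changes? The structure at the saddle point stays the same throughout, and only the quantity quoted changes.

One convention serves for what comes: unless the sentence names something else, read every energy as electronic energy at ωB97M-V/def2-TZVP on geometries from B3LYP-D3(BJ)/def2-SVP in the gas phase and every barrier as measured from the separated molecules. The saddle point of this step has a 21.9 kcal/mol barrier at ωB97M-V/def2-TZVP//B3LYP-D3(BJ)/def2-SVP in the gas phase, in electronic energy, above the separated molecules. Zero-point energy is the next kind, and with it the step has a 22.9 kcal/mol barrier at ωB97M-V/def2-TZVP//B3LYP-D3(BJ)/def2-SVP in the gas phase, in electronic energy with zero-point energy, above the separated molecules. The barrier, counted from the separated molecules, moves by 1.0 kcal/mol when electronic energy with zero-point energy takes the place of electronic energy at B3LYP-D3(BJ)/def2-SVP in the gas phase: the two values count as about the same. Enthalpy comes next, and here the calculation arrives at a 22.3 kcal/mol barrier at ωB97M-V/def2-TZVP//B3LYP-D3(BJ)/def2-SVP in the gas phase, in enthalpy, above the separated molecules. The barrier, counted from the separated molecules, moves by 0.4 kcal/mol when enthalpy takes the place of electronic energy at B3LYP-D3(BJ)/def2-SVP in the gas phase: the two values count as about the same.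

Harmonic free energy is the next kind, and the same saddle point carries a 36.5 kcal/mol barrier at ωB97M-V/def2-TZVP//B3LYP-D3(BJ)/def2-SVP in the gas phase, in free energy (harmonic, 1 atm), above the separated molecules. The barrier, counted from the separated molecules, rises by 14.6 kcal/mol when free energy (harmonic, 1 atm) takes the place of electronic energy at B3LYP-D3(BJ)/def2-SVP in the gas phase. With the low modes treated apart, the step has a 37.1 kcal/mol barrier at ωB97M-V/def2-TZVP//B3LYP-D3(BJ)/def2-SVP in the gas phase, in free energy (low modes after Grimme, 1 atm), above the separated molecules. The barrier, counted from the separated molecules, rises by 15.2 kcal/mol when free energy (low modes after Grimme, 1 atm) takes the place of electronic energy at B3LYP-D3(BJ)/def2-SVP in the gas phase.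

The standard state remains. The standard state of a free energy for dissolved species is the reference concentration to which that free energy refers, a fixed molarity of each species. On that reference, the harmonic treatment gives a 34.6 kcal/mol barrier at ωB97M-V/def2-TZVP//B3LYP-D3(BJ)/def2-SVP in the gas phase, in free energy (harmonic, 1 M), above the separated molecules. The low-mode treatment on the same reference gives a 35.2 kcal/mol barrier at ωB97M-V/def2-TZVP//B3LYP-D3(BJ)/def2-SVP in the gas phase, in free energy (low modes after Grimme, 1 M), above the separated molecules.

Where does the step lead? The step has a reaction energy of -45.5 kcal/mol at ωB97M-V/def2-TZVP//B3LYP-D3(BJ)/def2-SVP in the gas phase, in electronic energy, between the minima at the two ends of the path. The path has a reaction energy of -53.4 kcal/mol at B3LYP-D3(BJ)/def2-SVP in the gas phase, in electronic energy, between the minima at the two ends of the path.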